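One bond has to be made and one broken in `C/[CH:10]=[CH:1]/[CH2:2][O:5][c:7]1cc[c:3](-c2ncco2)[cH:11][cH:6]1>>C[C@H:10]([CH:1]=[CH2:2])[C@@H:6]1[C:7](=[O:5])C=C[C:3](c2ncco2)=[CH:11]1`: C6-C10 forms and O5-C2 breaks. As drawn, from left to right, this step is a Claisen-type [3,3]-sigmatropic rearrangement of an allyl vinyl or allyl aryl ether, sulfide or amine.

In the reactant, O5 joins C7 of the benzene ring to C2 of the butenyl chain. C2 is bound to C1, C1 is double-bonded to C10, and C10 carries the methyl group. C6 is the ring carbon next to C7, and the oxazole ring stands on C3, across the ring from C7. The drawn product demands further changes: C7-O5 rises to a double bond, C2-C1 rises to a double bond, and C1-C10 drops to a single bond. In the ring, C6-C7 and C6-C11 drop to single bonds, while C11-C3 rises to a double bond. The atoms C6, C7, O5, C2, C1 and C10 make up the ring of six in which the bonds form and break. In the calculated saddle point they lie roughly as in the boat form of cyclohexane, not as in its chair form.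

How high is this saddle point above the reactant? And how does that one figure read when the kind of energy changes, or when the level changes on the same structures?

A convention comes first: the level is ωB97M-V/def2-TZVP//B3LYP-D3(BJ)/def2-SVP in the gas phase, the energies are given in electronic energy and a barrier is counted from the reactant at its lowest located minimum, unless something else is named. On this footing the calculation arrives at a barrier that comes to 43.1 kcal/mol above the reactant at its lowest located minimum, in electronic energy at ωB97M-V/def2-TZVP//B3LYP-D3(BJ)/def2-SVP in the gas phase.

Now the kinds of energy, one at a time. Zero-point energy comes in with a barrier that comes to 41.0 kcal/mol above the reactant at its lowest located minimum, in electronic energy with zero-point energy at ωB97M-V/def2-TZVP//B3LYP-D3(BJ)/def2-SVP in the gas phase. The enthalpy of activation is the difference in enthalpy between the transition state and the reactant. That quantity appears as a barrier that comes to 40.9 kcal/mol above the reactant at its lowest located minimum, in enthalpy at ωB97M-V/def2-TZVP//B3LYP-D3(BJ)/def2-SVP in the gas phase. The step to free energy brings a barrier that comes to 41.9 kcal/mol above the reactant at its lowest located minimum, in free energy (harmonic, 1 atm) at ωB97M-V/def2-TZVP//B3LYP-D3(BJ)/def2-SVP in the gas phase. The treatment of the low modes is the next choice, and it gives a barrier that comes to 41.5 kcal/mol above the reactant at its lowest located minimum, in free energy (low modes after Grimme, 1 atm) at ωB97M-V/def2-TZVP//B3LYP-D3(BJ)/def2-SVP in the gas phase. The standard state remains, and the two treatments then stand at a barrier that comes to 41.9 kcal/mol above the reactant at its lowest located minimum, in free energy (harmonic, 1 M) at ωB97M-V/def2-TZVP//B3LYP-D3(BJ)/def2-SVP in the gas phase and a barrier that comes to 41.5 kcal/mol above the reactant at its lowest located minimum, in free energy (low modes after Grimme, 1 M) at ωB97M-V/def2-TZVP//B3LYP-D3(BJ)/def2-SVP in the gas phase.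

The level of theory is the other choice open here. Level after level on the same structures (the saddle point and the minima on both sides, from B3LYP-D3(BJ)/def2-SVP), the barrier in electronic energy above the reactant at its lowest located minimum in the gas phase reads 36.0 kcal/mol at B3LYP-D3(BJ)/def2-SVP, 40.4 kcal/mol at PBE0-D3(BJ)/def2-SVP, 40.4 kcal/mol at ωB97X-D/6-311+G(d,p), 44.5 kcal/mol at ωB97X-D/def2-SVP and 43.1 kcal/mol at ωB97M-V/def2-TZVP. Three comparisons take the level of the geometries as their reference. In the first, set against B3LYP-D3(BJ)/def2-SVP, PBE0-D3(BJ)/def2-SVP//B3LYP-D3(BJ)/def2-SVP raises the barrier, counted from the reactant at its lowest located minimum, by 4.4 kcal/mol; both barriers are in electronic energy in the gas phase. In the second, set against B3LYP-D3(BJ)/def2-SVP, ωB97X-D/6-311+G(d,p)//B3LYP-D3(BJ)/def2-SVP raises the barrier, counted from the reactant at its lowest located minimum, by 4.4 kcal/mol; both barriers are in electronic energy in the gas phase. In the third, set against B3LYP-D3(BJ)/def2-SVP, ωB97X-D/def2-SVP//B3LYP-D3(BJ)/def2-SVP raises the barrier, counted from the reactant at its lowest located minimum, by 8.5 kcal/mol; both barriers are in electronic energy in the gas phase.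

The step leads to `C=C[C@@H](C)[C@H]1C=C(c2ncco2)C=CC1=O`. The reaction has a reaction energy that comes to 15.3 kcal/mol between the minima at the two ends of the path, in electronic energy at B3LYP-D3(BJ)/def2-SVP in the gas phase. The step shows a reaction energy that comes to 13.3 kcal/mol between the minima at the two ends of the path, in electronic energy at ωB97M-V/def2-TZVP//B3LYP-D3(BJ)/def2-SVP in the gas phase.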